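Study note: in `C[C:9]#[N+:6][S-:3].C[C:5](c1ncco1)=[O:7]>>C[C:9]1=[N:6][S:3][O:7][C@:5]1(C)c1ncco1`, C9-C5 and S3-O7 have to be made, and the multiple bonds C9-N6 and C5-O7 each lose one bond. As drawn, from left to right, this step is a 1,3-dipolar cycloaddition of a nitrile sulfide to a carbonyl group. This way round is one of two ways in which these two partners could add; calculation alone does not settle which way such partners take in an experiment.

Left side: `C[C:9]#[N+:6][S-:3]` is the nitrile sulfide. C9 carries a methyl group and is triple-bonded to N6, which bears the formal plus charge. N6 is bonded to S3, the terminal atom of the chain, which bears the formal minus charge. The other partner, `C[C:5](=[O:7])c1ncco1`, is a ketone. Its carbonyl carbon C5 carries a methyl group and an oxazole ring, attached through the ring carbon between the ring nitrogen and the ring oxygen. O7 is the carbonyl oxygen.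

Right side: one neutral molecule, `C[C:9]1=[N:6][S:3][O:7][C@:5]1(C)c1ncco1`, with a new five-membered ring. Its ring atoms are C9, N6, S3, O7 and C5, in that order. Neither N6 nor S3 bears a formal charge on this side. C5 now has four different neighbours: C9, O7, a methyl carbon and an oxazole carbon, and the drawing gives this stereocentre one specific configuration.

The geometries come from B3LYP-D3(BJ)/def2-SVP and stay the same at both levels; each reaction energy is taken between the separate, relaxed molecules of the two sides; electronic energies in the gas phase are used throughout. For this step the calculation gives a reaction energy of -10.6 kcal/mol at B3LYP-D3(BJ)/def2-SVP and of -21.9 kcal/mol at ωB97M-V/def2-TZVP: a shift of -11.3 kcal/mol. In this class, with 63 steps counted, the median shift is -8.3 kcal/mol and eight of ten fall between -10.0 kcal/mol and -6.9 kcal/mol; this step, not one of those counted, lies under that span. For a further step in this class, the class's rule gives its reaction energy at ωB97M-V/def2-TZVP as the one at B3LYP-D3(BJ)/def2-SVP less 8.3 kcal/mol, usually to within 1.7 kcal/mol (how far the span above reaches from its median); that margin is on the change of level alone. For this step the rule yields -10.6 kcal/mol less 8.3 kcal/mol, that is -18.9 kcal/mol, where ωB97M-V/def2-TZVP gives -21.9 kcal/mol; the difference, 3.0 kcal/mol, is outside the margin.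

How often such an estimate holds was counted on some computed cases of the class; for further cases it may hold less often.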